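`C1C[C:8](=[CH2:5])[C:6]1=[CH2:3].CCOC(=O)C[CH:2]=[O:4]`

Bonds to make: C3-C2 and C5-O4 form, in `C1C[C:8](=[CH2:5])[C:6]1=[CH2:3].CCOC(=O)C[CH:2]=[O:4]>>CCOC(=O)C[C@H:2]1[CH2:3][C:6]2=[C:8](CC2)[CH2:5][O:4]1`. Alongside them, C2-O4 drops to a single bond, C3-C6 and C8-C5 each drop to a single bond, and C6-C8 rises to a double bond. C3 and C5 are the methylene ends of the two exocyclic double bonds on the four-membered ring of the left partner, and C6 and C8 are the adjacent ring carbons they hang on. C2 is the aldehyde carbon of the other partner and O4 its oxygen; C2 carries a methylene that leads to the ester group. In the product, C2, C3, C6, C8, C5 and O4 are all members of one ring, fused at C6-C8 to the old four-membered ring.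

As drawn, from left to right, this step is a hetero-Diels-Alder reaction of a diene with a heterodienophile.

The transition state is endo, with the reacting atoms in a ring of six atoms. That saddle point and the minima on both sides were optimised at B3LYP-D3(BJ)/def2-SVP, and every other level below is a single point on those geometries.

How high is the barrier at the geometry's own level? What does each other level give for this same saddle point, and how far is each from the starting number?

Here the level is B3LYP-D3(BJ)/def2-SVP in the gas phase, energies are told in electronic energy and a barrier is measured from the separated molecules, save where something else is named. The calculation places the saddle point at a 16.3 kcal/mol barrier above the separated molecules, in electronic energy at B3LYP-D3(BJ)/def2-SVP in the gas phase. Between the two sides it has a -24.3 kcal/mol reaction energy between the separate, relaxed molecules of the two sides, in electronic energy at B3LYP-D3(BJ)/def2-SVP in the gas phase.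

Now a level on the same basis set. For the saddle point it has a 26.6 kcal/mol barrier above the separated molecules, in electronic energy at B3LYP/def2-SVP//B3LYP-D3(BJ)/def2-SVP in the gas phase. The two sides stand at a -16.4 kcal/mol reaction energy between the separate, relaxed molecules of the two sides, in electronic energy at B3LYP/def2-SVP//B3LYP-D3(BJ)/def2-SVP in the gas phase. In electronic energy in the gas phase, the change from B3LYP-D3(BJ)/def2-SVP to B3LYP/def2-SVP//B3LYP-D3(BJ)/def2-SVP raises the barrier, counted from the separated molecules, by 10.3 kcal/mol.

Next stop: a new basis set on the same dispersion-corrected functional. Here the saddle point comes out with a 21.1 kcal/mol barrier above the separated molecules, in electronic energy at B3LYP-D3(BJ)/def2-TZVP//B3LYP-D3(BJ)/def2-SVP in the gas phase, and the two sides with a -16.4 kcal/mol reaction energy between the separate, relaxed molecules of the two sides, in electronic energy at B3LYP-D3(BJ)/def2-TZVP//B3LYP-D3(BJ)/def2-SVP in the gas phase. In electronic energy in the gas phase, the change from B3LYP-D3(BJ)/def2-SVP to B3LYP-D3(BJ)/def2-TZVP//B3LYP-D3(BJ)/def2-SVP raises the barrier, counted from the separated molecules, by 4.8 kcal/mol.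

Two levels remain, each with a functional and a basis set of its own. One assigns the saddle point an 18.5 kcal/mol barrier above the separated molecules, in electronic energy at M06-2X/6-31G(d)//B3LYP-D3(BJ)/def2-SVP in the gas phase. For the two sides it has a -31.4 kcal/mol reaction energy between the separate, relaxed molecules of the two sides, in electronic energy at M06-2X/6-31G(d)//B3LYP-D3(BJ)/def2-SVP in the gas phase. In electronic energy in the gas phase, the change from B3LYP-D3(BJ)/def2-SVP to M06-2X/6-31G(d)//B3LYP-D3(BJ)/def2-SVP raises the barrier, counted from the separated molecules, by 2.2 kcal/mol.

The other assigns the saddle point a 21.6 kcal/mol barrier above the separated molecules, in electronic energy at ωB97X-D/6-311+G(d,p)//B3LYP-D3(BJ)/def2-SVP in the gas phase. Its figure for the two sides is a -23.7 kcal/mol reaction energy between the separate, relaxed molecules of the two sides, in electronic energy at ωB97X-D/6-311+G(d,p)//B3LYP-D3(BJ)/def2-SVP in the gas phase. In electronic energy in the gas phase, the change from B3LYP-D3(BJ)/def2-SVP to ωB97X-D/6-311+G(d,p)//B3LYP-D3(BJ)/def2-SVP raises the barrier, counted from the separated molecules, by 5.3 kcal/mol.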